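At the reactant end of the path there are two separate molecules, the azimine `C/N=[N+](\C)[N-]C(=O)C(F)(F)F` and the alkene `C=CCC#N`. The step to read is `C/[N:6]=[N+:9](\C)[N-:3]C(=O)C(F)(F)F.N#CC[CH:4]=[CH2:5]>>C[N:6]1[N:9](C)[N:3](C(=O)C(F)(F)F)[CH2:5][C@H:4]1CC#N`. The step drawn here, read from left to right, is a 1,3-dipolar cycloaddition of an azimine to an alkene.

Take the azimine along its chain of three nitrogens. N6 carries a methyl group and is drawn with a double bond to N9. N9, the middle atom, carries the second methyl group and the formal positive charge. N3, at the other end of the chain, carries the formal negative charge and the trifluoroacetyl group. On the alkene, C4 carries the cyanomethyl group and C5 is the bare methylene end, with the double bond between them.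

Now read across the arrow. The drawing pairs the ends of the chain with the ends of the alkene: N6 goes to C4, the carbon with the cyanomethyl group, and N3 goes to C5. Two bonds form, N6-C4 and N3-C5. N6-N9 drops to a single bond, and C4-C5 drops to a single bond. N9 takes no new bond and keeps both its neighbours in the chain. The product has a five-membered ring made of three nitrogens and two carbons. The transition state on this path has the endo shape.

For the cost of all this, a chemist turns to the calculation. Unless something else is named, an energy here is an electronic energy at B3LYP-D3(BJ)/def2-SVP in the gas phase, and a barrier is counted from the complex of the two partners. By bond order is meant the Wiberg bond order in the IAO basis.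

The atoms to watch are N6 and C4, and N3 and C5, the pairs that must join. At 1% of the stretch of the path in which the bonds change the electronic energy at B3LYP-D3(BJ)/def2-SVP in the gas phase is 8.3 kcal/mol above the complex of the two partners, with N6-C4 at 2.81 Å (bond order 0.05), N3-C5 at 2.62 Å (0.06).

Where does the transition state lie on this path? The transition state comes at 58% of the stretch of the path in which the bonds change. Judged by how far the bond changes have come, the transition state is central. The path runs in one stage.

How high is the barrier? The calculation finds a 19.8 kcal/mol barrier in electronic energy above the complex of the two partners at B3LYP-D3(BJ)/def2-SVP in the gas phase. Beside it stands a 26.7 kcal/mol barrier in electronic energy above the complex of the two partners at ωB97M-V/def2-TZVP//B3LYP-D3(BJ)/def2-SVP in the gas phase.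

Now back to N6-C4 and N3-C5, the two new bonds of the ring. At 77% of the stretch of the path in which the bonds change the electronic energy at B3LYP-D3(BJ)/def2-SVP in the gas phase is 12.5 kcal/mol above the complex of the two partners, with N6-C4 at 1.90 Å (bond order 0.69), N3-C5 at 1.79 Å (0.72).

The point at 77% of that stretch is not the path's end: its energy stands 33.2 kcal/mol above the minimum at the product end of the path. For the whole step the calculation gives a -20.7 kcal/mol reaction energy in electronic energy between the minima at the two ends of the path at B3LYP-D3(BJ)/def2-SVP in the gas phase.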